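The single change between the two reactions sits on the quaternary carbon bonded to the alkyne: `CC(=O)OCC(C)(C)[C:7]#[CH:2]` carries an acetoxymethyl group there, and `CC(C)(c1cccc(Cl)c1)[C:7]#[CH:2]` carries a 3-chlorophenyl group. Everything else is shared: the two methyl groups on that carbon, the alkyne carbons C7 and C2, and the partner `C[S:4][OH:9]`. The reaction of the acetoxymethyl member is drawn as `CC(=O)OCC(C)(C)[C:7]#[CH:2].C[S:4][OH:9]>>CC(=O)OCC(C)(C)[C:7](=[CH2:2])[S@@:4](C)=[O:9]`, and that of the 3-chlorophenyl member as `CC(C)(c1cccc(Cl)c1)[C:7]#[CH:2].C[S:4][OH:9]>>CC(C)(c1cccc(Cl)c1)[C:7](=[CH2:2])[S@@:4](C)=[O:9]`. In both, S4 becomes bonded to C7 and H9 moves from O9 to C2. C7-S4 and C2-H9 form, and O9-H9 breaks. The carbon that bears the changed group is bonded to C7, a reacting atom, and keeps all its own bonds. The group itself stands on no atom that gains or loses a bond.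

What does a change in that position do to the barrier? What does each transition state look like, and where does each step end?

Energies are given in electronic energy at ωB97M-V/def2-TZVP//B3LYP-D3(BJ)/def2-SVP in the gas phase and a barrier is counted from the separated molecules, unless something else is named. In the calculation, going from the 3-chlorophenyl member to the acetoxymethyl member raises the barrier in electronic energy above the separated molecules at ωB97M-V/def2-TZVP//B3LYP-D3(BJ)/def2-SVP in the gas phase by 3.0 kcal/mol, from 9.5 kcal/mol to 12.5 kcal/mol.

Now the transition states. By bond order is meant the Wiberg bond order in the IAO basis, by charge the IAO charge, at B3LYP-D3(BJ)/def2-SVP. C7-S4 forms at the atom bonded to the carbon that bears the group, so the reacting atoms and the three bonds as a set are the place to begin. Across the pair, the two members are about the same in the mean share of their change in bond order that the three forming and breaking bonds have made, the charge on C2, the charge on C7, the charge on S4, the charge on O9, the charge on H9 and the synchronicity, all at the transition state.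

H9 is the atom in transit, passing between O9 and C2 in this step. Which of O9-H9 and C2-H9 has come further in each member? At the transition state of the acetoxymethyl member, C2-H9 and O9-H9 are about equally far along, and at the transition state of the 3-chlorophenyl member, O9-H9 and C2-H9 are about equally far along.

Where does each step end? The products as drawn are `[CH2:2]=[C:7]([S@@:4](C)=[O:9])C(C)(C)COC(C)=O` for the acetoxymethyl member and `[CH2:2]=[C:7]([S@@:4](C)=[O:9])C(C)(C)c1cccc(Cl)c1` for the 3-chlorophenyl member, each with sulfur on C7 and a methylene end at C2. For these two products, the reaction energy in electronic energy between the separate, relaxed molecules of the two sides at ωB97M-V/def2-TZVP//B3LYP-D3(BJ)/def2-SVP in the gas phase for the 3-chlorophenyl member, -30.9 kcal/mol, is lower than that for the acetoxymethyl member, -29.3 kcal/mol.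

Finally, for the same pair of transition states, the barrier in electronic energy above the separated molecules at B3LYP-D3(BJ)/def2-SVP in the gas phase for the acetoxymethyl member, 5.1 kcal/mol, is higher than that for the 3-chlorophenyl member, 3.2 kcal/mol.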